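At the reactant end of the path, before any bond has started to change, two partners stand apart, and the whole step is drawn as `CCC=[C:3]=[O:9].C[C:2](F)=[C:4]=O>>CC/C=[C:3]1/[O:9][C:4](=O)[C@:2]1(C)F`. As drawn, from left to right, this step is a [2+2] cycloaddition of two ketenes to a 4-alkylidene beta-lactone (the diketene type).

One partner, `CCC=[C:3]=[O:9]`, is ethylketene. Its C3 is the central carbon of the ketene unit, double-bonded on one side to O9 and on the other to an unlabelled carbon that carries an ethyl group and one hydrogen. The other partner, `C[C:2](F)=[C:4]=O`, is fluoro(methyl)ketene. Its C4 is again a central ketene carbon, double-bonded to an unlabelled oxygen and to C2. C2 is the terminal carbon of this unit, and it carries a fluorine atom and a methyl group and no hydrogen.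

Four labelled atoms take part, two from each ketene. C2 and C4 come from the fluorinated partner, C3 and O9 from the ethyl-bearing one. Two bonds form: C2-C3 joins the terminal carbon of one ketene to the central carbon of the other, and C4-O9 joins the central carbon of that same ketene to the oxygen of its partner. No bond breaks as drawn. C2-C4 drops to a single bond, and C3-O9 drops to a single bond.

Reading the product `CC/C=[C:3]1/[O:9][C:4](=O)[C@:2]1(C)F` around its ring gives C2, C3, O9 and C4, a ring of four atoms. O9 is the ring oxygen, bonded to C3 and C4. C4 keeps its unlabelled oxygen as a carbonyl group outside the ring. C3 keeps its double bond to the carbon bearing the ethyl group, also outside the ring, and that carbon still holds its hydrogen. C2 now has four different groups: the fluorine atom, the methyl group, C3 and C4. It is a stereocentre, drawn with one configuration.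

So the step bears fluorine and methyl directly on the reacting carbon C2, and ethyl one carbon away from the reacting carbon C3. How far have C2-C3 and C4-O9 come at the saddle point, and where does this step stand among its like?

A bond's progress is the share made of its change in Wiberg bond order from end to end of the path; the energies, electronic, in the gas phase, at B3LYP-D3(BJ)/def2-SVP, count from the complex of the two partners. The step has a barrier of 20.7 kcal/mol and a reaction energy of -34.9 kcal/mol. At the saddle point C2-C3 measures 1.99 Å (bond order 0.38) and C4-O9 measures 2.28 Å (bond order 0.16). There the two forming bonds have come 28% of their way on the mean; in its class, 251 steps computed alike, the median is 33% and eight of ten lie between 26% and 44%: this step lies inside that span. Up to a reaction energy of -30.8 kcal/mol, their median, these steps make up the more downhill half, with saddle points at a median of 28%; the other half at 39%: in this class the bonds have come less far at the saddle points of the more downhill steps; this step is of the more downhill half. Beside two other classes computed alike, from the most downhill on, each with its median reaction energy and the median of how far the bonds have come at its saddle points: a Diels-Alder reaction, 3,848 steps: -34.9 kcal/mol, 35%; this step's class, 251 steps: -30.8 kcal/mol, 33%; an azide-tetrazole ring closure, 382 steps: +0.9 kcal/mol, 36%. Of every 100 steps of this step's class 97 have the bond in C2-C3's place further along at the saddle point, 0 the one in C4-O9's place, and in 3 the two are level or no call can be made; in this step C2-C3 is the further along. Within 11 points of the median of this step's class: there lie eight of ten or more of its steps, and so much a next step of the class has to allow for; less far the more downhill that next step is. At the more reliable ωB97M-V/def2-TZVP the median reaction energy for the azide-tetrazole ring closure would be about -5 kcal/mol in place of +0.9 kcal/mol, so over half of the steps counted for it are downhill, not uphill.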